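The furan `Br[c:4]1[cH:1][cH:5]o[cH:8]1` carries its bromine on C4, and C4 sits right beside C8, one of the two ring carbons bonded to oxygen. C5, the other one, carries only a hydrogen and has the unsubstituted C1 beside it. The thioketone `CC[C:9](C)=[S:2]` carries a methyl and an ethyl group on C9, the carbon double-bonded to S2. Drawn in full, the step is `Br[c:4]1[cH:1][cH:5]o[cH:8]1.CC[C:9](C)=[S:2]>>CC[C@:9]1(C)[C@H:5]2O[C@H:8]([C:4](Br)=[CH:1]2)[S:2]1`.

The step drawn here, read from left to right, is a hetero-Diels-Alder reaction of a diene with a thiocarbonyl compound. Two bonds form: C5-C9 forms on the carbon side and C8-S2 forms on the sulfur side. Oxygen ends up bridging C5 and C8, and the bromine stays on C4. C1-C4 rises to a double bond, while C5-C1 and C4-C8 each drop to a single bond. C9-S2 drops to a single bond too. In the calculation the reacting atoms form a ring of six atoms at the transition state, and its shape is endo, with ethyl as the reference group.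

How high is the barrier to this step? From which starting point is it counted? And what happens to the number when the method changes?

For the numbers that come now, unless the sentence names something else, read every energy as electronic energy at ωB97M-V/def2-TZVP on geometries from B3LYP-D3(BJ)/def2-SVP in the gas phase and every barrier as measured from the separated molecules. The step faces a barrier that comes to 12.5 kcal/mol above the separated molecules, in electronic energy at ωB97M-V/def2-TZVP//B3LYP-D3(BJ)/def2-SVP in the gas phase.

The same saddle point also has a barrier that comes to 16.4 kcal/mol above the complex of the two partners, in electronic energy at ωB97M-V/def2-TZVP//B3LYP-D3(BJ)/def2-SVP in the gas phase.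

The gap between the two starting points can also be read at the level that produced the geometries. There, counted from the complex of the two partners the barrier in electronic energy at B3LYP-D3(BJ)/def2-SVP in the gas phase is 5.7 kcal/mol higher than counted from the separated molecules. The depth of the complex is no sharp number here: in a double-zeta basis close partners borrow each other's basis functions, and that lowers both the complex and the transition state by a few kcal/mol against the separated molecules.

Now keep the structures and change only the method used for the energy. Side by side, the barrier in electronic energy above the separated molecules in the gas phase, always with the saddle point and the minima on both sides as optimised at B3LYP-D3(BJ)/def2-SVP, comes to 8.7 kcal/mol at B3LYP-D3(BJ)/def2-SVP, 9.6 kcal/mol at M06-2X/6-31G(d), 5.5 kcal/mol at PBE0-D3(BJ)/def2-SVP, 12.3 kcal/mol at ωB97X-D/def2-SVP and 12.5 kcal/mol at ωB97M-V/def2-TZVP.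

Each of these can be held against the level that produced the geometries. Taking them one by one, from B3LYP-D3(BJ)/def2-SVP to M06-2X/6-31G(d)//B3LYP-D3(BJ)/def2-SVP the barrier, counted from the separated molecules, moves by 0.9 kcal/mol: the two values count as about the same; both barriers are in electronic energy in the gas phase. Then, from B3LYP-D3(BJ)/def2-SVP to PBE0-D3(BJ)/def2-SVP//B3LYP-D3(BJ)/def2-SVP the barrier, counted from the separated molecules, falls by 3.2 kcal/mol; both barriers are in electronic energy in the gas phase. And from B3LYP-D3(BJ)/def2-SVP to ωB97X-D/def2-SVP//B3LYP-D3(BJ)/def2-SVP the barrier, counted from the separated molecules, rises by 3.6 kcal/mol; both barriers are in electronic energy in the gas phase.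

Where does the step lead once the bridged product has closed?

The path ends with a -10.6 kcal/mol reaction energy between the minima at the two ends of the path, in electronic energy at ωB97M-V/def2-TZVP//B3LYP-D3(BJ)/def2-SVP in the gas phase. The same path shows a -5.4 kcal/mol reaction energy between the minima at the two ends of the path, in electronic energy at B3LYP-D3(BJ)/def2-SVP in the gas phase.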